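`C/[N:1]=[N+:5](\C)[N-:6]C(=O)C(F)(F)F.C/[CH:4]=[CH:2]/CC#N`

Which bonds have to be made here, and which have to give up a double bond? Start with N1-C2 and N6-C4, and read them off the reaction as drawn: `C/[N:1]=[N+:5](\C)[N-:6]C(=O)C(F)(F)F.C/[CH:4]=[CH:2]/CC#N>>C[N:1]1[N:5](C)[N:6](C(=O)C(F)(F)F)[C@@H:4](C)[C@@H:2]1CC#N`. As drawn, from left to right, this step is a 1,3-dipolar cycloaddition of an azimine to an alkene.

Take the two molecules in turn. What is the left-hand one? It is a chain of three nitrogens, N1, N5 and N6. N1 carries a methyl group and a double bond to N5. N5 carries a second methyl group and the formal positive charge. N6 carries the formal negative charge and a trifluoroacetyl group, joined through its carbonyl carbon. And the right-hand molecule? It is an open-chain alkene, drawn trans, with its double bond between C2 and C4. C4 bears a hydrogen and a methyl group. C2 bears a hydrogen and a cyanomethyl group, a methylene carrying the cyano group.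

What has to change? N1, at one end of the nitrogen chain, meets C2, and N6, at the other end, meets C4. N1-C2 forms and N6-C4 forms. N1-N5 drops to a single bond, and C2-C4 drops to a single bond. Does any bond break outright? None does on this drawing. What is new in the product? You now have a five-membered ring of three nitrogens and two carbons, and the formal charges on N5 and N6 are gone. The transition state of this step has the exo shape, with the methyl group as its reference group.

B3LYP-D3(BJ)/def2-SVP for energies, geometries and harmonic frequencies alike, ideal gases at 298.15 K and 1 atm each; in this class two molecules meet at the saddle point, and barriers count from the separated molecules. The Gibbs free energy of activation is the electronic barrier plus the changes in zero-point energy and thermal enthalpy, plus the entropy term, which is minus the temperature times the change in entropy. In free energy the barrier of this step reads 23.0 kcal/mol, in electronic energy 7.0 kcal/mol: they differ by the correction, +16.0 kcal/mol. The entropy term alone comes to +15.1 kcal/mol: at the saddle point two molecules move as one unit, and free motion has turned into vibration. 198 steps counted for the class: a median correction of +15.4 kcal/mol, four in five between +14.1 kcal/mol and +16.4 kcal/mol; this step's correction lies inside that range. On a further step of the class add 15.4 kcal/mol to the electronic barrier and keep a margin of 1.3 kcal/mol: that held in at least four of five counted steps. 7.0 kcal/mol plus 15.4 kcal/mol makes 22.4 kcal/mol; computed: 23.0 kcal/mol; the gap, 0.6 kcal/mol, lies inside the margin. On the same geometries the more reliable ωB97M-V/def2-TZVP gives this step an electronic barrier of 16.5 kcal/mol.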